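`C[C:5]1=[CH:8][CH2:4][C:7](=[O:2])[C@H:3]1C`

A: The ring as drawn has five members. C7 carries the carbonyl oxygen O2 and is bonded to C3 and C4. C3 bears a methyl group and one hydrogen, C4 is a methylene, C5 bears the second methyl group, and C8 bears one hydrogen and stands in the double bond to C5.

B: And which bonds change as the molecule comes apart?

A: C4-C7 breaks and C3-C7 breaks, so C7 leaves with O2 as carbon monoxide. In the same step C4-C8 rises to a double bond, C5-C3 rises to a double bond and C8-C5 drops to a single bond.

A: As drawn, from left to right, this step is a cheletropic loss of carbon monoxide from a cyclic ketone to a diene.

B: What did the forecaster make of the cost of reaching the saddle point?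

A: The forecaster reasoned that breaking two ordinary carbon-carbon single bonds should be expensive. The forecaster assumed that opening the five-membered ring would not repay that cost.

B: And the balance between the two sides?

A: The forecaster expected the product side to gain a conjugated diene and the strong triple bond of carbon monoxide. It reasoned that these gains would still fall short of the two lost single bonds. The step should therefore end uphill.

B: Now the calculation. How is its energy counted?

A: Here energies are given in electronic energy at ωB97M-V/def2-TZVP//B3LYP-D3(BJ)/def2-SVP in the gas phase, unless something else is named, and a barrier is counted from the reactant at its lowest located minimum.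

B: How high is the saddle point, then?

A: The climb to it comes out as a barrier of 55.9 kcal/mol in electronic energy above the reactant at its lowest located minimum at ωB97M-V/def2-TZVP//B3LYP-D3(BJ)/def2-SVP in the gas phase. The blind forecast of 55.0 kcal/mol for the barrier in electronic energy above the reactant at its lowest located minimum at ωB97M-V/def2-TZVP//B3LYP-D3(BJ)/def2-SVP in the gas phase lies 0.9 kcal/mol under the calculated value and counts as a hit.

B: And the two sides, once the fragments are apart?

A: For the diene `C=C/C(C)=C/C` and carbon monoxide `[C-]#[O+]` as products, the calculation arrives at a reaction energy in electronic energy between the separate, relaxed molecules of the two sides at ωB97M-V/def2-TZVP//B3LYP-D3(BJ)/def2-SVP in the gas phase that comes to 25.2 kcal/mol. The blind forecast of 5.0 kcal/mol for the reaction energy in electronic energy between the separate, relaxed molecules of the two sides at ωB97M-V/def2-TZVP//B3LYP-D3(BJ)/def2-SVP in the gas phase lies 20.2 kcal/mol under the calculated value.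

B: Keep the same geometries and change the method. What happens to the barrier?

A: Side by side, the barrier in electronic energy above the reactant at its lowest located minimum in the gas phase, always with the saddle point and the minima on both sides as optimised at B3LYP-D3(BJ)/def2-SVP, comes to 53.1 kcal/mol at B3LYP-D3(BJ)/def2-SVP, 53.6 kcal/mol at M06-2X/6-311+G(d,p), 61.6 kcal/mol at ωB97X-D/def2-SVP, 57.8 kcal/mol at ωB97X-D/def2-TZVP and 55.9 kcal/mol at ωB97M-V/def2-TZVP.

B: Take the level of the geometries as the reference and go through the others one at a time.

A: To begin with, going from B3LYP-D3(BJ)/def2-SVP to M06-2X/6-311+G(d,p)//B3LYP-D3(BJ)/def2-SVP, in electronic energy in the gas phase, moves the barrier, counted from the reactant at its lowest located minimum, by 0.4 kcal/mol, which counts as about the same. Next, going from B3LYP-D3(BJ)/def2-SVP to ωB97X-D/def2-SVP//B3LYP-D3(BJ)/def2-SVP, in electronic energy in the gas phase, raises the barrier, counted from the reactant at its lowest located minimum, by 8.5 kcal/mol. The third comparison runs the same way: going from B3LYP-D3(BJ)/def2-SVP to ωB97X-D/def2-TZVP//B3LYP-D3(BJ)/def2-SVP, in electronic energy in the gas phase, raises the barrier, counted from the reactant at its lowest located minimum, by 4.7 kcal/mol.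

B: And if a continuum surrounds the molecule?

A: With the first model of acetonitrile, going from the gas phase to a conductor-like polarizable continuum model of acetonitrile at B3LYP-D3(BJ)/def2-SVP, in electronic energy, raises the barrier, counted from the reactant at its lowest located minimum, by 1.9 kcal/mol. With the second, going from the gas phase to the SMD (solvation model based on density) continuum model of acetonitrile at B3LYP-D3(BJ)/def2-SVP, in electronic energy, raises the barrier, counted from the reactant at its lowest located minimum, by 3.2 kcal/mol. For the remaining solvent, going from the gas phase to the SMD (solvation model based on density) continuum model of toluene at B3LYP-D3(BJ)/def2-SVP, in electronic energy, raises the barrier, counted from the reactant at its lowest located minimum, by 2.5 kcal/mol.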